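`Cl[C:2]1=[CH:3][CH:1]=[CH:5]C1.N#C[CH:9]=[CH2:4]`

Before any number is quoted, what has to happen? Two bonds have to be made: C2-C9 forms and C5-C4 forms. Nothing is broken outright. Within the diene `Cl[C:2]1=[CH:3][CH:1]=[CH:5]C1`, C2-C3 drops to a single bond and C1-C5 drops to a single bond, while C3-C1 rises to a double bond. In the alkene `N#C[CH:9]=[CH2:4]`, C9-C4 drops to a single bond. C2 bears the chlorine and C9 bears the cyano group, so the product `N#C[C@@H]1C[C@H]2C=C[C@]1(Cl)C2` holds these two groups on neighbouring carbons. At the transition state the reacting atoms form a ring of six atoms, and its shape is exo.

How high is the saddle point? That question is incomplete until one asks: in which kind of energy, above what, and by which method? A convention comes before everything else: energies are given in electronic energy at ωB97M-V/def2-TZVP//B3LYP-D3(BJ)/def2-SVP in the gas phase, unless something else is named, and a barrier is counted from the separated molecules. Under that convention the calculation finds a barrier of 15.1 kcal/mol in electronic energy above the separated molecules at ωB97M-V/def2-TZVP//B3LYP-D3(BJ)/def2-SVP in the gas phase.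

Are free partners the only starting point worth asking about? What does the climb come to when the two molecules have already met? The same saddle point then shows a barrier of 19.1 kcal/mol in electronic energy above the complex of the two partners at ωB97M-V/def2-TZVP//B3LYP-D3(BJ)/def2-SVP in the gas phase.

How far apart do the two zeros lie at the level that gave the geometries? Here counted from the complex of the two partners the barrier in electronic energy at B3LYP-D3(BJ)/def2-SVP in the gas phase is 5.7 kcal/mol higher than counted from the separated molecules. One caution: in a basis of this size each partner borrows the other's basis functions once the two are close, which lowers the complex and the transition state by a few kcal/mol against the separated molecules (basis-set superposition).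

What does the choice of method do when the geometries are left untouched? Side by side, keeping the structures of the saddle point and of the minima on both sides as B3LYP-D3(BJ)/def2-SVP gave them, the barrier in electronic energy above the separated molecules in the gas phase is 9.0 kcal/mol at B3LYP-D3(BJ)/def2-SVP, 12.1 kcal/mol at M06-2X/6-311+G(d,p), 11.3 kcal/mol at M06-2X/6-31G(d), 13.5 kcal/mol at ωB97X-D/def2-SVP and 15.1 kcal/mol at ωB97M-V/def2-TZVP. Taken against the geometry's own level, in electronic energy in the gas phase, the change from B3LYP-D3(BJ)/def2-SVP to M06-2X/6-31G(d)//B3LYP-D3(BJ)/def2-SVP raises the barrier, counted from the separated molecules, by 2.3 kcal/mol. With the other basis set for that functional, in electronic energy in the gas phase, the change from B3LYP-D3(BJ)/def2-SVP to M06-2X/6-311+G(d,p)//B3LYP-D3(BJ)/def2-SVP raises the barrier, counted from the separated molecules, by 3.1 kcal/mol. For the remaining method of this comparison, in electronic energy in the gas phase, the change from B3LYP-D3(BJ)/def2-SVP to ωB97X-D/def2-SVP//B3LYP-D3(BJ)/def2-SVP raises the barrier, counted from the separated molecules, by 4.5 kcal/mol.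

Does a surrounding medium move the number? In the first model tried, going from the gas phase to a conductor-like polarizable continuum model of toluene at B3LYP-D3(BJ)/def2-SVP, in electronic energy, moves the barrier, counted from the separated molecules, by 0.2 kcal/mol, which counts as about the same. In the second, going from the gas phase to the SMD (solvation model based on density) continuum model of toluene at B3LYP-D3(BJ)/def2-SVP, in electronic energy, moves the barrier, counted from the separated molecules, by 0.7 kcal/mol, which counts as about the same. What about another solvent? There going from the gas phase to a conductor-like polarizable continuum model of acetonitrile at B3LYP-D3(BJ)/def2-SVP, in electronic energy, moves the barrier, counted from the separated molecules, by 0.6 kcal/mol, which counts as about the same. Finally, going from the gas phase to the SMD (solvation model based on density) continuum model of acetonitrile at B3LYP-D3(BJ)/def2-SVP, in electronic energy, moves the barrier, counted from the separated molecules, by 0.3 kcal/mol, which counts as about the same.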